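`CS(=O)(=O)[N:3]=[N+:9]=[N-:5].CC(C)(C)OC[C:8]#[CH:2]`

Look at the drawn structures before anything else. In both reactions the azide `CS(=O)(=O)[N:3]=[N+:9]=[N-:5]` meets a terminal alkyne. N3 carries the methylsulfonyl group, N5 is the end nitrogen, C2 is the alkyne carbon with the hydrogen, and C8 is the inner alkyne carbon. N3-C8 forms and N5-C2 forms, and those are the two new bonds you have to watch.

What has been changed? C8 carries a methylene in both members. On that methylene sits a tert-butoxy group in `[CH:2]#[C:8]COC(C)(C)C` and a 4-bromophenyl group in `[CH:2]#[C:8]Cc1ccc(Br)cc1`. You can see that the changed group touches no reacting atom: it stands on the neighbour of C8, one step further off.

What would you guess from these drawings alone? The forecaster reasoned that the alkyne would supply electrons to the azide. The oxygen of the tert-butoxy arm should draw electron density from the triple bond, and that arm should also pay a small price near the sulfonyl group. The 4-bromophenyl arm should withdraw only mildly, and it might gain something by contact with the azide. The forecaster expected both effects to be small. It expected the 4-bromophenyl member to have the lower barrier.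

What follows is electronic energy at ωB97M-V/def2-TZVP on geometries from B3LYP-D3(BJ)/def2-SVP in the gas phase wherever nothing else is named, with each barrier counted from the separated molecules. On the direction of the effect, the blind forecast that the 4-bromophenyl member would have the lower barrier holds: the barrier in electronic energy above the separated molecules at ωB97M-V/def2-TZVP//B3LYP-D3(BJ)/def2-SVP in the gas phase for the tert-butoxy member, 16.6 kcal/mol, is higher than that for the 4-bromophenyl member, 14.9 kcal/mol. The blind forecast of 1.3 kcal/mol for the gap by which the 4-bromophenyl member would lie below the other, both barriers taken in electronic energy above the separated molecules at ωB97M-V/def2-TZVP//B3LYP-D3(BJ)/def2-SVP in the gas phase, came out 0.4 kcal/mol too small, which counts as a hit. Now the change itself, from one member to the other: the barrier in electronic energy above the separated molecules at ωB97M-V/def2-TZVP//B3LYP-D3(BJ)/def2-SVP in the gas phase of the 4-bromophenyl member lies 1.7 kcal/mol below that of the tert-butoxy member.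

So what do you find at the two saddle points? You need one convention for that: bond orders are Wiberg bond orders in the IAO basis, at B3LYP-D3(BJ)/def2-SVP. How long are the two forming bonds? The optimised structures show 2.26 Å for N3-C8 and 2.04 Å for N5-C2 at the transition state of the tert-butoxy member, against 2.24 Å for N3-C8 and 2.11 Å for N5-C2 at the transition state of the 4-bromophenyl member. Start with the carbon nearest the changed group, and take the progress of both bonds with it: the two members are about the same in the N3-C8 distance, the share of its change in bond order that N3-C8 has made and the share of its change in bond order that N5-C2 has made, all at the transition state. And the place on the path? The transition state is early in both members. Where does the step end? The reaction energy in electronic energy between the separate, relaxed molecules of the two sides at ωB97M-V/def2-TZVP//B3LYP-D3(BJ)/def2-SVP in the gas phase for the tert-butoxy member, -68.3 kcal/mol, and that for the 4-bromophenyl member, -68.3 kcal/mol, are about the same.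

Now go to the other end of the alkyne, to C2, the carbon with the hydrogen. N5-C2 at the transition state of the tert-butoxy member, 2.04 Å, is shorter than that bond at the transition state of the 4-bromophenyl member, 2.11 Å. Does the N5-C2 distance go along with the barrier here?

In this pair the lower barrier in electronic energy above the separated molecules at ωB97M-V/def2-TZVP//B3LYP-D3(BJ)/def2-SVP in the gas phase goes with the longer N5-C2 distance at the transition state.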